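`[CH3:5][OH:6].COC(=O)C[N:2]=[CH2:8]>>[CH2:5]=[O:6].COC(=O)C[NH:2][CH3:8]`

`[CH3:5][OH:6].CC(C)[N:2]=[CH2:8]>>[CH2:5]=[O:6].CC(C)[NH:2][CH3:8]`

As drawn, from left to right, either reaction is an uncatalysed transfer of two hydrogens from an alcohol to an imine.

The (methoxycarbonyl)methyl member and the isopropyl member share one alcohol, methanol, and one reacting core, an imine in which C8 is a methylene end double-bonded to N2. In both, two bonds form, H5-C8 and H6-N2, and two break, H5-C5 and O6-H6. C8-N2 drops to a single bond, and C5-O6 rises to a double bond. The one group that is changed stands on N2, an atom that gains a bond to the former H6. In the (methoxycarbonyl)methyl member, N2 carries a methylene that bears a methyl ester. In the isopropyl member, N2 carries the central carbon of an isopropyl group. Methanol ends up as formaldehyde in both reactions. The other product is a secondary amine, in which C8 is a methyl group on N2 and the changed group stays in place.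

The numbers compared are barriers at B3LYP-D3(BJ)/def2-SVP in the gas phase; either member's barrier starts from the separated molecules; gaps of 1.0 kcal/mol or less are left uncalled; one set of geometries, from B3LYP-D3(BJ)/def2-SVP, serves both kinds of energy, and the harmonic frequencies come from there too; for the free energies every molecule counts as an ideal gas at 1 atm and 298.15 K; two freely moving molecules have become one body at the saddle point, which trades translation and rotation for vibration, and the free energy counts this trade where the electronic energy does not.

The (methoxycarbonyl)methyl member's barrier stands at 15.2 kcal/mol and the isopropyl member's at 18.3 kcal/mol in electronic energy; between the two lies a gap of 3.1 kcal/mol, the (methoxycarbonyl)methyl member being the lower.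

In free energy the barrier is 27.1 kcal/mol for the (methoxycarbonyl)methyl member and 29.1 kcal/mol for the isopropyl member; between the two lies a gap of 2.0 kcal/mol, the (methoxycarbonyl)methyl member being the lower.

The (methoxycarbonyl)methyl member's barrier moves by +11.9 kcal/mol from electronic energy to free energy, the isopropyl member's by +10.8 kcal/mol; the isopropyl member's barrier less the (methoxycarbonyl)methyl member's makes a gap of +3.1 kcal/mol before the change and of +2.0 kcal/mol after, a move of 1.1 kcal/mol.

For the 192 pairs counted in this class, which 189 reactions make up, 10.4 kcal/mol is the median size of a barrier's move and 0.4 kcal/mol that of a gap's; eight of ten gaps move by 1.0 kcal/mol or less; the order that is called in electronic energy, in 103 pairs, stands in free energy in 88, is turned round in none and is too close to call in 15; this pair is among those counted.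

As for a further pair of this class, the gap in free energy is usually found within 1.0 kcal/mol of the gap in electronic energy; a single barrier is another matter: its median move, 10.4 kcal/mol, is at least twice the gap's, 0.4 kcal/mol; what is counted is what the change of the kind of energy does to a pair's gap, not the error of the harmonic treatment.

With 1.1 kcal/mol, the move of this pair's gap lies beyond the allowance of 1.0 kcal/mol; the pair's order holds: the (methoxycarbonyl)methyl member has the lower barrier in electronic energy and in free energy.

How often such an estimate holds was counted on some computed cases of the class; for further cases it may hold less often.

On the same geometries the more reliable ωB97M-V/def2-TZVP gives electronic barriers of 27.5 kcal/mol for the (methoxycarbonyl)methyl member and 30.1 kcal/mol for the isopropyl member.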